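`Br[c:2]1o[cH:9][cH:8][cH:5]1.CO/[CH:4]=[CH:7]/C#N`

The question is how high the barrier stands for four furans, each with a different group on C2, adding to one alkene, and which other quantity changes from member to member.

In every member the furan carries its group on C2, and that carbon is one of the reacting atoms. C2 has C5 and the ring oxygen as its ring neighbours. At the other end of the furan, C9 has C8 and the ring oxygen as neighbours, and it bears only hydrogen. The partner is the same alkene throughout, `CO/[CH:4]=[CH:7]/C#N`: C4 bears a methoxy group and C7 bears the cyano group, so each alkene carbon also has a group sitting directly on it. The four furans are `Brc1ccco1` in the bromo member, `CSc1ccco1` in the methylthio member, `Clc1ccco1` in the chloro member and `COc1ccco1` in the methoxy member.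

The bromo member can stand for the step that all four share: `Br[c:2]1o[cH:9][cH:8][cH:5]1.CO/[CH:4]=[CH:7]/C#N>>CO[C@H:4]1[C@@:2]2(Br)O[C@H:9]([CH:8]=[CH:5]2)[C@@H:7]1C#N`. Two bonds form, C2-C4 and C9-C7, so the furan carbon with the varied group joins the alkene carbon with the methoxy group, and the furan carbon with only hydrogen joins the alkene carbon with the cyano group. Inside the furan, C5-C8 rises to a double bond, C2-C5 drops to a single bond and C8-C9 drops to a single bond. On the alkene side, C4-C7 drops to a single bond. In every member the reacting atoms form a ring of six atoms at the transition state. In the product the ring oxygen still links C2 and C9, and the varied group stays on C2.

As drawn, the members fall into two groups. The bromo and chloro members put a single halogen atom on C2, with nothing further attached to it. The methoxy and methylthio members put an oxygen or a sulfur atom on C2, and that atom carries a methyl group. Nothing else in the connectivity differs.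

The forecaster reasoned that the group on C2 would mainly govern the barriers. The forecaster thought that positive charge would develop on C2 at the transition state. It reasoned that a group able to donate a lone pair into that charge would bring the barrier down the most. The forecaster judged that methoxy would be the strongest such donor, so it expected the lowest barrier there. The methylthio member should sit just above it, since the overlap of sulfur with carbon would be poorer than that of oxygen. The forecaster thought that both halogen members would be slower, since halogens would withdraw through induction and donate only weakly. It reasoned that bromine would tolerate the charge on C2 better than chlorine, which would leave the chloro member with the highest barrier.

Now the barriers themselves. For all that comes, the level is ωB97M-V/def2-TZVP//B3LYP-D3(BJ)/def2-SVP in the gas phase and the energies are given in electronic energy, unless something else is named; a barrier is counted from the separated molecules. The members are compared by their endo transition states, and the exo ones are left out. The blind forecast that the barriers would rise in the order the methoxy member, the methylthio member, the bromo member and the chloro member stays open: the calculation does not settle it: in rising order of the barrier in electronic energy above the separated molecules at ωB97M-V/def2-TZVP//B3LYP-D3(BJ)/def2-SVP in the gas phase: the bromo member, 26.8 kcal/mol, and the chloro member, 27.0 kcal/mol, and the methoxy member, 27.1 kcal/mol, and the methylthio member, 27.8 kcal/mol, about the same. The series as a whole covers a range of 1.0 kcal/mol between the lowest and the highest value of the barrier in electronic energy above the separated molecules at ωB97M-V/def2-TZVP//B3LYP-D3(BJ)/def2-SVP in the gas phase in the series.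

What else changes from member to member? The first quantity to ask about is the reaction energy of the step. In rising order of the reaction energy in electronic energy between the separate, relaxed molecules of the two sides at ωB97M-V/def2-TZVP//B3LYP-D3(BJ)/def2-SVP in the gas phase: the methoxy member, -10.3 kcal/mol; the bromo member, -9.2 kcal/mol, and the chloro member, -9.2 kcal/mol, about the same; the methylthio member, -8.0 kcal/mol.

The next questions concern the transition state and its bonds. For these, the bond orders are of Wiberg's kind, in the IAO basis and the charges are IAO charges, at B3LYP-D3(BJ)/def2-SVP. The transition state is central in all four members. How far have the two new bonds come in each member? The two forming bonds have made 49% of their change in bond order on average at the transition state of the bromo member, while the two forming bonds have made 50% of their change in bond order on average at the transition state of the methylthio member. Next, the two forming bonds have made 48% of their change in bond order on average at the transition state of the chloro member, and the two forming bonds have made 49% of their change in bond order on average at the transition state of the methoxy member.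

How do the two new bonds compare within one member? C2-C4 and C9-C7 are about equally far along at the transition state of the bromo member, and at the transition state of the methylthio member, C2-C4 and C9-C7 are about equally far along. In the remaining pair, C2-C4 and C9-C7 are about equally far along at the transition state of the chloro member, and C2-C4 and C9-C7 are about equally far along at the transition state of the methoxy member.

One number also describes how evenly the bonds change. The optimised structures carry a synchronicity of 0.96 at the transition state of the bromo member and a synchronicity of 0.99 at the transition state of the methylthio member. Beside these stand a synchronicity of 0.96 at the transition state of the chloro member and a synchronicity of 0.99 at the transition state of the methoxy member.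

The last quantity is the charge, beginning at the atom that bears the varied group. In rising order of the charge on C2 at the transition state: the methylthio member, 0.05 e; the bromo member, 0.08 e; the chloro member, 0.13 e; the methoxy member, 0.36 e.

From there the question moves to the two alkene carbons, member by member. At the alkene end stand C4 with a charge of 0.08 e at the transition state of the bromo member and C7 with a charge of -0.26 e. Next come C4 with a charge of 0.06 e at the transition state of the methylthio member and C7 with a charge of -0.25 e. Then come C4 with a charge of 0.08 e at the transition state of the chloro member and C7 with a charge of -0.26 e. The fourth pair is C4 with a charge of 0.04 e at the transition state of the methoxy member and C7 with a charge of -0.25 e.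

That leaves the furan carbon that carries only hydrogen and takes up the cyano-bearing carbon. Here the calculation places C9 with a charge of 0.08 e at the transition state of the bromo member and C9 with a charge of 0.08 e at the transition state of the methylthio member. Beside them stand C9 with a charge of 0.08 e at the transition state of the chloro member and C9 with a charge of 0.07 e at the transition state of the methoxy member.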